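Let us start at the board with the two molecules as drawn. We have the diene `CC(=O)O[C:9]([CH:5]=[CH2:1])=[CH2:3]` and the aldehyde `FC(F)[CH:8]=[O:6]`. An acetoxy group stands on C9, an inner carbon of the diene. C3 is the methylene end bonded to C9, and C1 is the methylene end bonded to C5. On the aldehyde, C8 carries a hydrogen and the difluoromethyl group, and it is double-bonded to O6.

Two bonds must form, and the two ends of the diene can meet the two ends of the aldehyde in two ways. The para pairing joins C1 to C8 and C3 to O6, and we draw it for its exo path as `CC(=O)O[C:9]([CH:5]=[CH2:1])=[CH2:3].FC(F)[CH:8]=[O:6]>>CC(=O)O[C:9]1=[CH:5][CH2:1][C@H:8](C(F)F)[O:6][CH2:3]1`. The meta pairing joins C3 to C8 and C1 to O6, and its exo path reads `CC(=O)O[C:9]([CH:5]=[CH2:1])=[CH2:3].FC(F)[CH:8]=[O:6]>>CC(=O)O[C:9]1=[CH:5][CH2:1][O:6][C@H:8](C(F)F)[CH2:3]1`. Each pairing has an exo path and an endo path, which gives us four paths to follow. On each of them the reacting atoms form a ring of six atoms at the transition state. Along the way C5-C9 rises to a double bond, and C1-C5, C3-C9 and C8-O6 each drop to a single bond.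

The forecaster reasoned that the acetoxy group would push electron density onto C3 and make it the most nucleophilic diene carbon. It reasoned that C8 would be the strongly electrophilic end of the aldehyde and O6 its nucleophilic end. The forecaster expected that C3 would reach toward C8, and that both meta paths would lie below both para paths. The forecaster judged that endo placement of the difluoromethyl group would bring repulsion against the diene, and that exo should lie below endo in each pair. The forecaster expected that the barriers would rise from exo meta through endo meta and exo para to endo para.

Unless the sentence names something else, read every energy as electronic energy at ωB97M-V/def2-TZVP on geometries from B3LYP-D3(BJ)/def2-SVP in the gas phase and every barrier as measured from the separated molecules. Now the four barriers. The blind forecast that the barriers would rise in the order the exo meta path, the endo meta path, the exo para path and the endo para path does not hold: in rising order of the barrier in electronic energy above the separated molecules at ωB97M-V/def2-TZVP//B3LYP-D3(BJ)/def2-SVP in the gas phase: the endo meta path, 16.0 kcal/mol; the exo meta path, 17.3 kcal/mol; the endo para path, 18.9 kcal/mol; the exo para path, 20.3 kcal/mol.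

Let us put the two meta paths side by side. The barrier in electronic energy above the separated molecules at ωB97M-V/def2-TZVP//B3LYP-D3(BJ)/def2-SVP in the gas phase of the exo meta path lies 1.3 kcal/mol above that of the endo meta path. The endo meta path is favoured over the exo meta path, of the paths computed. Across the endo pair, the barrier in electronic energy above the separated molecules at ωB97M-V/def2-TZVP//B3LYP-D3(BJ)/def2-SVP in the gas phase of the endo meta path lies 2.9 kcal/mol below that of the endo para path. The whole series spans a range of 4.3 kcal/mol between the lowest and the highest value of the barrier in electronic energy above the separated molecules at ωB97M-V/def2-TZVP//B3LYP-D3(BJ)/def2-SVP in the gas phase in the series.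

We can write the products beside these barriers. In rising order of the reaction energy in electronic energy between the separate, relaxed molecules of the two sides at ωB97M-V/def2-TZVP//B3LYP-D3(BJ)/def2-SVP in the gas phase: the endo meta path, -35.8 kcal/mol, and the exo meta path, -35.8 kcal/mol, and the endo para path, -34.9 kcal/mol, and the exo para path, -34.9 kcal/mol, about the same.

Now we turn to the transition states themselves, path by path. The charges are IAO charges and the bond orders are of Wiberg's kind, in the IAO basis, at B3LYP-D3(BJ)/def2-SVP. On average the two forming bonds stand at 39% of their change in bond order at the transition state of the exo para path, and the transition state of the exo para path is early. On average the two forming bonds stand at 39% of their change in bond order at the transition state of the exo meta path, and the transition state of the exo meta path is early. On average the two forming bonds stand at 40% of their change in bond order at the transition state of the endo para path, and the transition state of the endo para path is central. On average the two forming bonds stand at 38% of their change in bond order at the transition state of the endo meta path, and the transition state of the endo meta path is early.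

How evenly do the two bonds form on each path? In rising order of the synchronicity at the transition state: the endo meta path, 0.68; the exo meta path, 0.83, and the endo para path, 0.85, and the exo para path, 0.86, about the same. At the transition state of the endo meta path, C3-C8 is further along than C1-O6.

Next we mark the charges on the diene end that bonds to C8. On the meta side we read C3 with a charge of -0.31 e at the transition state of the endo meta path and C3 with a charge of -0.32 e at the transition state of the exo meta path. On the para side we read C1 with a charge of -0.28 e at the transition state of the endo para path and C1 with a charge of -0.29 e at the transition state of the exo para path. At the aldehyde oxygen, the board gets O6 with a charge of -0.47 e at the transition state of the endo meta path and O6 with a charge of -0.43 e at the transition state of the exo para path.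

We finish with a second pair of numbers for the meta paths. The first entry is a barrier on the endo meta path of 10.3 kcal/mol in electronic energy above the separated molecules at B3LYP-D3(BJ)/def2-SVP in the gas phase. Beside it we write a barrier on the exo meta path of 11.2 kcal/mol in electronic energy above the separated molecules at B3LYP-D3(BJ)/def2-SVP in the gas phase.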